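`C/N=[C:8](\N)[C:7]#[N:2]`

The bonds to reckon with are C8-N2 and C8-C7, in `C/N=[C:8](\N)[C:7]#[N:2]>>C/N=[C:8](\N)[N+:2]#[C-:7]`. The bonds that change in this step: a carbon-nitrogen bond forms and a carbon-carbon bond breaks; the members of its class, steps that start from one molecule, drawn from two public data sets and recomputed here, share this pattern. Of a structure only the changing bonds, and which of them have an atom in common, decide on membership; 10 non-hydrogen atoms is the largest member's size.

The starting molecule is small, six non-hydrogen atoms in an open chain with one branch point, and C8 is that branch point. C8 has three neighbours: a nitrogen joined to it by a double bond and bearing a methyl group, the nitrogen of an amino group, and C7. C7 is the carbon of a cyano group, tied to C8 on one side and to N2 by a triple bond on the other. N2 is the terminal atom, bonded to C7 and to nothing else, and no atom in the molecule carries a formal charge. The atom that changes partners is C8: it gives up C7 and takes N2, the other end of the same cyano group. The product is an isocyanide, in which the group on C8 is attached through nitrogen: N2 now bears C8, C7 and a formal positive charge, and C7, now the terminal atom, bears a formal negative charge.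

On geometries from B3LYP-D3(BJ)/def2-SVP throughout: electronic energies in the gas phase, with barriers from the minimum at the reactant end of the path. At M06-2X/def2-TZVP this step's barrier is 51.2 kcal/mol, at ωB97M-V/def2-TZVP 50.8 kcal/mol: a move by -0.4 kcal/mol. The class's own record, 297 steps computed alike: a median move of -0.6 kcal/mol, eight of ten from -1.4 kcal/mol to +2.3 kcal/mol: this step lies inside that span. Here the allowance outweighs the class's median move, -0.6 kcal/mol; what carries over to a next step computed alike is the barrier at M06-2X/def2-TZVP plus the class's median, with an allowance of 2.9 kcal/mol, as an estimate of the barrier at ωB97M-V/def2-TZVP: it held in eight of ten or more of these steps. If nothing is added, this step's barrier at M06-2X/def2-TZVP is 0.4 kcal/mol off the one at ωB97M-V/def2-TZVP; adding the median gives 50.6 kcal/mol and leaves 0.2 kcal/mol: within the allowance. The 297 steps counted include this step.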